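`O=[S:2]1(=O)[CH2:7][CH:10]=[CH:6][C:8](c2ccoc2)=[CH:9][CH2:3]1`

Two bonds have to break in this step, C7-S2 and C3-S2, and the drawing shows no bond to a new partner: `O=[S:2]1(=O)[CH2:7][CH:10]=[CH:6][C:8](c2ccoc2)=[CH:9][CH2:3]1>>O=[S:2]=O.c1cc(/[C:8](=[CH:6]/[CH:10]=[CH2:7])[CH:9]=[CH2:3])co1`. The reactant's larger ring has seven atoms, S2, C7, C10, C6, C8, C9 and C3, with a furan ring on C8 and two oxygens on S2. The step drawn here, read from left to right, is a cheletropic loss of sulfur dioxide from a 2,7-dihydrothiepine 1,1-dioxide to a hexa-1,3,5-triene whose middle double bond is cis along the chain.

Which other bonds change as the sulfur leaves? Read from the drawing, C7-C10, C6-C8 and C9-C3 each rise to a double bond, and C10-C6 and C8-C9 each drop to a single bond. The sulfur atom departs with both its oxygens, and the six carbons of the old ring remain as one open chain that carries the furan ring.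

The saddle point and the minima on both sides were optimised at B3LYP-D3(BJ)/def2-SVP in the gas phase, and every other level named below is a single point on those structures. How high is the barrier at the level of the optimisation? What do the other levels give for the same structures, and how far does each differ from the geometry's own level?

What follows is electronic energy at B3LYP-D3(BJ)/def2-SVP in the gas phase wherever nothing else is named, with each barrier counted from the reactant at its lowest located minimum. Starting from its lowest minimum, the reactant faces a barrier in electronic energy above the reactant at its lowest located minimum at B3LYP-D3(BJ)/def2-SVP in the gas phase that comes to 20.1 kcal/mol.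

What does the next basis set give? Kept on those structures, the step has a barrier in electronic energy above the reactant at its lowest located minimum at B3LYP-D3(BJ)/def2-TZVP//B3LYP-D3(BJ)/def2-SVP in the gas phase that comes to 25.1 kcal/mol. One level remains, and there the step shows a barrier in electronic energy above the reactant at its lowest located minimum at B3LYP/6-31G(d)//B3LYP-D3(BJ)/def2-SVP in the gas phase that comes to 20.7 kcal/mol.

How far apart do the two sides lie once the sulfur dioxide and the triene have separated? The answer starts from a reaction energy of 14.2 kcal/mol in electronic energy between the separate, relaxed molecules of the two sides at B3LYP-D3(BJ)/def2-SVP in the gas phase. Beside it stands a reaction energy of 17.7 kcal/mol in electronic energy between the separate, relaxed molecules of the two sides at B3LYP-D3(BJ)/def2-TZVP//B3LYP-D3(BJ)/def2-SVP in the gas phase. The remaining level brings a reaction energy of 8.6 kcal/mol in electronic energy between the separate, relaxed molecules of the two sides at B3LYP/6-31G(d)//B3LYP-D3(BJ)/def2-SVP in the gas phase.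

What separates each of the barriers from the one at the geometry's own level? Taking the levels in the same order, in electronic energy in the gas phase, the change from B3LYP-D3(BJ)/def2-SVP to B3LYP-D3(BJ)/def2-TZVP//B3LYP-D3(BJ)/def2-SVP raises the barrier, counted from the reactant at its lowest located minimum, by 5.0 kcal/mol. For the remaining level, in electronic energy in the gas phase, the change from B3LYP-D3(BJ)/def2-SVP to B3LYP/6-31G(d)//B3LYP-D3(BJ)/def2-SVP moves the barrier, counted from the reactant at its lowest located minimum, by 0.6 kcal/mol, which counts as about the same. Outside that comparison, ωB97M-V/def2-TZVP, which benchmarks usually find more accurate, gives this step a barrier of 37.5 kcal/mol and a reaction energy of +22.0 kcal/mol on the same geometries.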